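I start with the bonds in `CC(C)(C)/[CH:2]=[CH:7]/[CH+]/[CH:4]=[CH:5]/Cl>>CC(C)(C)[C@@H:2]1[CH+:7]C=[CH:4][C@H:5]1Cl`. C2-C5 has to form. That is the one new bond, and the drawing shows no bond breaking outright. C2-C7 drops to a single bond. C4-C5 drops to a single bond. Now I read the ends of the chain. C2 carries the tert-butyl group. C5 carries the chlorine. Both sit at the ends of a chain of five carbons, so joining them closes a ring. The product is drawn as a five-membered ring. The formal positive charge stands on the central carbon of the chain in the reactant and on C7 in the product. A double bond joins that central carbon to C4 in the product. C2 and C5 are drawn with defined stereochemistry in the product.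

The step drawn here, read from left to right, is a 4 pi electrocyclic ring closure of a pentadienyl cation.

I have my questions now. How high is the climb to the saddle point? From which starting point do I count it? How far does the number move if I keep the geometries and change the level? I take them one at a time.

I fix my convention here: unless something else is named, an energy here is an electronic energy at ωB97M-V/def2-TZVP on geometries from B3LYP-D3(BJ)/def2-SVP in the gas phase, and a barrier is counted from the reactant at its lowest located minimum. The calculation gives the step a barrier of 14.0 kcal/mol in electronic energy above the reactant at its lowest located minimum at ωB97M-V/def2-TZVP//B3LYP-D3(BJ)/def2-SVP in the gas phase.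

Now the starting point. The path has a minimum of its own at the reactant end, and I can count from there as well. The same saddle point then carries a barrier of 6.6 kcal/mol in electronic energy above the minimum at the reactant end of the path at ωB97M-V/def2-TZVP//B3LYP-D3(BJ)/def2-SVP in the gas phase.

Next I hold the structures still and change the level. Keeping the structures of the saddle point and of the minima on both sides as B3LYP-D3(BJ)/def2-SVP gave them, the barrier in electronic energy above the reactant at its lowest located minimum in the gas phase is 18.2 kcal/mol at B3LYP-D3(BJ)/def2-SVP, 14.4 kcal/mol at M06-2X/6-311+G(d,p), 14.4 kcal/mol at M06-2X/6-31G(d), 14.7 kcal/mol at ωB97X-D/6-311+G(d,p) and 14.0 kcal/mol at ωB97M-V/def2-TZVP.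

I line up each shift against the level that made the geometries. Set against B3LYP-D3(BJ)/def2-SVP, M06-2X/6-311+G(d,p)//B3LYP-D3(BJ)/def2-SVP lowers the barrier, counted from the reactant at its lowest located minimum, by 3.8 kcal/mol, both in electronic energy in the gas phase. For the next comparison, set against B3LYP-D3(BJ)/def2-SVP, M06-2X/6-31G(d)//B3LYP-D3(BJ)/def2-SVP lowers the barrier, counted from the reactant at its lowest located minimum, by 3.8 kcal/mol, both in electronic energy in the gas phase. For the third comparison, set against B3LYP-D3(BJ)/def2-SVP, ωB97X-D/6-311+G(d,p)//B3LYP-D3(BJ)/def2-SVP lowers the barrier, counted from the reactant at its lowest located minimum, by 3.5 kcal/mol, both in electronic energy in the gas phase.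

Now I turn to where the step leads. The step has a reaction energy in electronic energy between the minima at the two ends of the path at ωB97M-V/def2-TZVP//B3LYP-D3(BJ)/def2-SVP in the gas phase that comes to -8.5 kcal/mol. It also has a reaction energy in electronic energy between the minima at the two ends of the path at B3LYP-D3(BJ)/def2-SVP in the gas phase that comes to -2.5 kcal/mol.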